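The drawing `CC(C)C[C:8]1=[C:2](C)[CH2:4][O:5][C:1](=O)[CH2:9]1>>CC(C)C[C:8]([C:2](C)=[CH2:4])=[CH2:9].O=[C:1]=[O:5]` puts a methyl group on C2 and an isobutyl group on C8, the two carbons of the ring double bond. The reactant is a six-membered ring with one oxygen in it, a cyclic ester. Its carbonyl carbon is C1 and its ring oxygen is O5, and those two atoms are bonded to each other. C1 also bears the carbonyl oxygen and the ring methylene C9, which links it to C8. The other ring methylene, C4, stands between C2 and O5. Neither C4 nor C9 carries a group, only two hydrogens each. In the reaction two ring bonds break, C9-C1 and C4-O5. That frees C1 and O5 from the ring as carbon dioxide, one of the two products, and O5-C1 rises to a double bond. The other product is a diene, an open chain with new methylene ends at C9 and C4: C9-C8 rises to a double bond, C2-C4 rises to a double bond, and C8-C2 drops to a single bond.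

As drawn, this reaction is a retro-hetero-Diels-Alder loss of carbon dioxide from a 3,6-dihydro-2-pyranone to a diene; a card (a summary in numbers, counted over reactions of one class) of that class is counted over 45 such reactions that we have computed ourselves; without exception they start from a 3,6-dihydro-2-pyranone with groups at positions 4 and 5, neither of them an aryl or hetaryl group; their size: 9 to 12 non-hydrogen atoms in all. At ωB97M-V/def2-TZVP//B3LYP-D3(BJ)/def2-SVP in the gas phase, all energies are electronic; a barrier counts from the minimum at the reactant end of the path. The card's barriers have a median of 45.3 kcal/mol; eight of ten lie between 36.4 kcal/mol and 50.5 kcal/mol. The card's test on itself: each member is left out in turn and given the median of the others; the mean absolute error is 3.3 kcal/mol, and 58% of the estimates lie within two kcal/mol. The card's estimate for this reaction, made without it, comes to 45.4 kcal/mol. This reaction's own calculation finds a barrier of 43.9 kcal/mol. Held against the range that eight in ten of the card's barriers fill, this barrier lies inside it. 1.5 kcal/mol too high: so the estimate came out, a miss smaller than the card's mean error of 3.3 kcal/mol. At the saddle point, C9-C1 spans 1.69 Å to 1.80 Å over the card's middle eight tenths, is estimated at 1.75 Å and calculated at 1.74 Å; C4-O5 spans 2.14 Å to 2.22 Å over the card's middle eight tenths, is estimated at 2.18 Å and calculated at 2.21 Å.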